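Exam question: for the step `CO[C:5](=[CH2:4])/[CH:6]=[CH:7]/CCC/[CH:9]=[CH:1]/C>>CO[C:5]1=[CH:6][C@@H:7]2CCC[C@@H:9]2[C@@H:1](C)[CH2:4]1`, what is the barrier, and on what choices does the quoted number depend?

Two bonds have to form: C4-C1 closes between the methylene end and the carbon that carries the methyl group, and C7-C9 closes between the two carbons at the ends of the three-carbon tether. No bond breaks outright. C4-C5 drops to a single bond, C6-C7 drops to a single bond and C1-C9 drops to a single bond, while C5-C6 rises to a double bond. The methoxy group stays on C5 and the methyl group stays on C1. The product holds a six-membered ring fused to a five-membered ring. The two rings meet at C7-C9, and at the saddle point the ring fusion is cis.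

The step drawn here, read from left to right, is an intramolecular Diels-Alder reaction.

How high is the barrier to this change? From which minimum is it counted? How far does the number move across levels on one set of geometries?

The setting, unless another is named: electronic energy, ωB97M-V/def2-TZVP//B3LYP-D3(BJ)/def2-SVP, the gas phase, with a barrier measured from the reactant at its lowest located minimum. The calculation places the saddle point at a 33.0 kcal/mol barrier at ωB97M-V/def2-TZVP//B3LYP-D3(BJ)/def2-SVP in the gas phase, in electronic energy, above the reactant at its lowest located minimum.

The path of the step has a starting point of its own, the minimum at its reactant end. From that minimum, the saddle point lies at a 30.4 kcal/mol barrier at ωB97M-V/def2-TZVP//B3LYP-D3(BJ)/def2-SVP in the gas phase, in electronic energy, above the minimum at the reactant end of the path. Both numbers belong to one saddle point.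

With the geometries held fixed, the level is the next thing to vary. One set of structures, the saddle point and the minima on both sides as optimised at B3LYP-D3(BJ)/def2-SVP, gives a barrier in electronic energy above the reactant at its lowest located minimum in the gas phase of 27.6 kcal/mol at B3LYP-D3(BJ)/def2-SVP, 27.1 kcal/mol at B3LYP-D3(BJ)/6-31G(d), 30.5 kcal/mol at B3LYP-D3(BJ)/def2-TZVP, 25.6 kcal/mol at PBE0-D3(BJ)/def2-SVP and 33.0 kcal/mol at ωB97M-V/def2-TZVP.

Three of these values can be set against the level of the geometries themselves. Two of the three comparisons change the basis set alone. Going from B3LYP-D3(BJ)/def2-SVP to B3LYP-D3(BJ)/6-31G(d)//B3LYP-D3(BJ)/def2-SVP, in electronic energy in the gas phase, moves the barrier, counted from the reactant at its lowest located minimum, by 0.5 kcal/mol: the two values count as about the same. In the other, going from B3LYP-D3(BJ)/def2-SVP to B3LYP-D3(BJ)/def2-TZVP//B3LYP-D3(BJ)/def2-SVP, in electronic energy in the gas phase, raises the barrier, counted from the reactant at its lowest located minimum, by 2.9 kcal/mol. The third comparison changes the functional. Here, going from B3LYP-D3(BJ)/def2-SVP to PBE0-D3(BJ)/def2-SVP//B3LYP-D3(BJ)/def2-SVP, in electronic energy in the gas phase, lowers the barrier, counted from the reactant at its lowest located minimum, by 2.0 kcal/mol.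

Where does the step lead? The step carries a -31.5 kcal/mol reaction energy at B3LYP-D3(BJ)/def2-SVP in the gas phase, in electronic energy, between the minima at the two ends of the path. The path carries a -35.0 kcal/mol reaction energy at ωB97M-V/def2-TZVP//B3LYP-D3(BJ)/def2-SVP in the gas phase, in electronic energy, between the minima at the two ends of the path.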